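The question is how the step `COC(=O)[C:9]1=[C:4](C(F)F)[CH2:3][S:1](=O)(=O)[CH2:8]1>>COC(=O)[C:9]([C:4](C(F)F)=[CH2:3])=[CH2:8].O=[S:1]=O` runs from one end of its path to the other, and how high its barrier is.

The ester group sits on C9 and the difluoromethyl group on C4, the two carbons of the ring double bond. C3 is the methylene carbon next to C4, C8 is the methylene carbon next to C9, and both are bonded to the sulfonyl sulfur S1. The reactant is a five-membered ring. As drawn, C3-S1 and C8-S1 break, and sulfur dioxide leaves as `O=S=O`. C3-C4 rises to a double bond, C9-C8 rises to a double bond and C4-C9 drops to a single bond, which gives the diene `C=C(C(=C)C(F)F)C(=O)OC`. The step drawn here, read from left to right, is a cheletropic loss of sulfur dioxide from a 3-sulfolene to a diene.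

From the structures the forecaster expected the ester group on C9 to conjugate with the p-orbital growing at C8 as C8-S1 stretches; that is true of the forming C9-C8 double bond, but mistaken for C8-S1 breaking alone, since an ester on the middle carbon of an allyl unit cannot delocalize a charge or radical at C8. The difluoromethyl group on C4 was thought to withdraw electrons inductively and to have no pi system to delocalize into. From those premises the forecaster reasoned that the ester would offer the stronger stabilization for a partly broken bond on its side. C8-S1 should therefore change before C3-S1. The forecaster concluded that no intermediate would appear and that the path would run in one stage. The transition state should lie roughly midway, with both carbon-sulfur bonds stretched. The forecaster argued that two fairly strong carbon-sulfur bonds would have to break before diene conjugation and free sulfur dioxide could repay the cost. Ester conjugation in the product was thought to lower the barrier only a little.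

Charges are IAO charges and bond orders are Wiberg bond orders in the IAO basis. For the energies, energies are given in electronic energy at B3LYP-D3(BJ)/def2-SVP in the gas phase, unless something else is named, and a barrier is counted from the minimum at the reactant end of the path.

Look at the two bonds to S1: at 1% of the stretch of the path in which the bonds change the electronic energy at B3LYP-D3(BJ)/def2-SVP in the gas phase is 6.5 kcal/mol above the minimum at the reactant end of the path, with C3-S1 at 1.88 Å (bond order 0.70), C8-S1 at 1.86 Å (0.71).

Where does the transition state lie? The transition state comes at 47% of the stretch of the path in which the bonds change. The blind forecast that the transition state would be central holds: the two breaking bonds have made 55% of their change in bond order at the transition state, on average: by that measure (under 40% early, over 60% late) it is central; where it lies on the way, in per cent of the stretch, is another measure.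

How high is the climb? The calculation gives a barrier of 35.7 kcal/mol in electronic energy above the minimum at the reactant end of the path at ωB97M-V/def2-TZVP//B3LYP-D3(BJ)/def2-SVP in the gas phase. Beside it stands a barrier of 22.2 kcal/mol in electronic energy above the minimum at the reactant end of the path at B3LYP-D3(BJ)/def2-SVP in the gas phase. The blind forecast of 35.0 kcal/mol for the barrier in electronic energy above the minimum at the reactant end of the path at B3LYP-D3(BJ)/def2-SVP in the gas phase lies 12.8 kcal/mol over the calculated value.

Do C3-S1 and C8-S1 change one after the other? The blind forecast that C8-S1 would change before C3-S1 along the path stays open: the calculation does not settle it. As for the shape of the path, the forecast that the path would run in one stage holds: the path has a single stage.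

Then C3-S1 and C8-S1 again: at 76% of the stretch of the path in which the bonds change the electronic energy at B3LYP-D3(BJ)/def2-SVP in the gas phase is 14.9 kcal/mol above the minimum at the reactant end of the path, with C3-S1 at 2.75 Å (bond order 0.08), C8-S1 at 2.64 Å (0.11).

At 76% of that stretch the path is not yet at its end: the energy there lies 14.0 kcal/mol above the minimum at the product end of the path. The step has a reaction energy in electronic energy between the minima at the two ends of the path at B3LYP-D3(BJ)/def2-SVP in the gas phase that comes to 0.9 kcal/mol. Oxidised sulfur needs a larger basis than def2-SVP. With the geometries unchanged, a better level, ωB97M-V/def2-TZVP, gives this step a reaction energy of +12.3 kcal/mol.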